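How high is the barrier of the step below, and how does its value depend on the kind of energy and the starting point of the count?

In the azide `N#CC[N:7]=[N+:3]=[N-:4]`, N7 carries a methylene group with a cyano group on it, N3 is the central nitrogen, and N4 is the open end. In the ring partner `CC(=O)C1=CC(=O)[CH:6]=[CH:9]C1=O`, C6 and C9 are joined by a double bond, and each of them is bonded to a ring carbonyl carbon. An acetyl group sits on the other carbon-carbon double bond of that ring. The step as drawn is `N#CC[N:7]=[N+:3]=[N-:4].CC(=O)C1=CC(=O)[CH:6]=[CH:9]C1=O>>CC(=O)C1=CC(=O)[C@@H:6]2[N:7](CC#N)[N:3]=[N:4][C@@H:9]2C1=O`. The new bonds are N7-C6 and N4-C9, and C6-C9 and N3-N7 each drop to a single bond. The product carries a ring of five atoms fused to the six-membered ring. The step drawn here, read from left to right, is a 1,3-dipolar cycloaddition of an azide to an alkene.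

The forecaster reasoned that the two carbonyl groups beside C6-C9 make this alkene strongly electron-poor. It reasoned that the acetyl group should add further withdrawal through conjugation. The forecaster argued that the highest occupied orbital of the azide should meet the low-lying empty orbital of the alkene. The barrier should then lie well below that of an unactivated alkene. For the energy of the whole step, the forecaster reasoned that two strong sigma bonds replace one carbon-carbon pi bond and the nitrogen-nitrogen pi character of the azide. The forecaster expected a clearly exothermic step, and it expected the lost conjugation of the dione to temper that gain.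

The setting, unless another is named: electronic energy, ωB97M-V/def2-TZVP//B3LYP-D3(BJ)/def2-SVP, the gas phase, with a barrier measured from the separated molecules. The calculation finds a barrier that comes to 13.6 kcal/mol above the separated molecules, in electronic energy at ωB97M-V/def2-TZVP//B3LYP-D3(BJ)/def2-SVP in the gas phase. The blind forecast of 17.0 kcal/mol for the barrier in electronic energy above the separated molecules at ωB97M-V/def2-TZVP//B3LYP-D3(BJ)/def2-SVP in the gas phase came out 3.4 kcal/mol too high.

Now the kinds of energy, one at a time. The first correction brings a barrier that comes to 14.4 kcal/mol above the separated molecules, in electronic energy with zero-point energy at ωB97M-V/def2-TZVP//B3LYP-D3(BJ)/def2-SVP in the gas phase. The thermal step to enthalpy brings a barrier that comes to 13.9 kcal/mol above the separated molecules, in enthalpy at ωB97M-V/def2-TZVP//B3LYP-D3(BJ)/def2-SVP in the gas phase. The free energy of activation is the free energy of the saddle point minus that of the starting point, at a chosen temperature and standard state. The harmonic treatment gives a barrier that comes to 28.1 kcal/mol above the separated molecules, in free energy (harmonic, 1 atm) at ωB97M-V/def2-TZVP//B3LYP-D3(BJ)/def2-SVP in the gas phase. The low modes after Grimme give a barrier that comes to 28.7 kcal/mol above the separated molecules, in free energy (low modes after Grimme, 1 atm) at ωB97M-V/def2-TZVP//B3LYP-D3(BJ)/def2-SVP in the gas phase. The standard state is the remaining choice, and the harmonic treatment there gives a barrier that comes to 26.2 kcal/mol above the separated molecules, in free energy (harmonic, 1 M) at ωB97M-V/def2-TZVP//B3LYP-D3(BJ)/def2-SVP in the gas phase. Its counterpart with the low modes after Grimme is a barrier that comes to 26.8 kcal/mol above the separated molecules, in free energy (low modes after Grimme, 1 M) at ωB97M-V/def2-TZVP//B3LYP-D3(BJ)/def2-SVP in the gas phase.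

From where is the barrier counted? The other starting point yields a barrier that comes to 20.1 kcal/mol above the complex of the two partners, in electronic energy at ωB97M-V/def2-TZVP//B3LYP-D3(BJ)/def2-SVP in the gas phase. The same zero in free energy yields a barrier that comes to 23.0 kcal/mol above the complex of the two partners, in free energy (harmonic, 1 M) at ωB97M-V/def2-TZVP//B3LYP-D3(BJ)/def2-SVP in the gas phase.

Where does the step lead? The blind forecast of -28.0 kcal/mol for the reaction energy in electronic energy between the separate, relaxed molecules of the two sides at ωB97M-V/def2-TZVP//B3LYP-D3(BJ)/def2-SVP in the gas phase came out 3.0 kcal/mol too low. The step has a -25.0 kcal/mol reaction energy between the separate, relaxed molecules of the two sides, in electronic energy at ωB97M-V/def2-TZVP//B3LYP-D3(BJ)/def2-SVP in the gas phase. Its path has a -17.7 kcal/mol reaction energy between the minima at the two ends of the path, in electronic energy at ωB97M-V/def2-TZVP//B3LYP-D3(BJ)/def2-SVP in the gas phase. The geometry level shows a -11.7 kcal/mol reaction energy between the minima at the two ends of the path, in electronic energy at B3LYP-D3(BJ)/def2-SVP in the gas phase.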